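`COc1ccc([CH:6]=[N+:8]=[N-:4])cc1.FC(F)(F)C[C:1]#[CH:9]>>COc1ccc([C@@H:6]2[N:8]=[N:4][CH:9]=[C:1]2CC(F)(F)F)cc1`

`CC(C)(C)OC(=O)[CH:6]=[N+:8]=[N-:4].FC(F)(F)C[C:1]#[CH:9]>>CC(C)(C)OC(=O)[C@H:6]1[N:8]=[N:4][CH:9]=[C:1]1CC(F)(F)F`

One class holds both reactions shown: taken from left to right as drawn, either one is a 1,3-dipolar cycloaddition of a diazo compound to an alkyne.

The single change between the two structures is the group on C6: the 4-methoxyphenyl member carries a 4-methoxyphenyl group there, the tert-butoxycarbonyl member a tert-butoxycarbonyl group. On the left-hand side of each reaction stand two separate molecules, the diazo compound and the alkyne. The diazo compound has the chain C6, N8, N4, with C6 doubly bonded to N8, N8 doubly bonded to N4, a formal positive charge on N8 and a formal negative charge on N4. The alkyne has the triple bond C1-C9, with a hydrogen on C9 and a trifluoroethyl group on C1. On the right-hand side of each reaction stands one molecule with a ring of five atoms: C6, N8, N4, C9 and C1. Two bonds are new there, C6-C1 and N4-C9. C6-N8 drops to a single bond, and C1-C9 is a double bond in place of the triple bond. The formal charges on N8 and N4 are gone. The varied group is bonded directly to C6 on both sides, and C6 is an atom whose bonds change: on the left the group stands at the carbon end of the diazo chain, on the right on the ring carbon between N8 and C1. In the 4-methoxyphenyl member a carbon of the benzene ring is the atom attached to C6, with the methoxy group further off at the opposite ring position. In the tert-butoxycarbonyl member the carbonyl carbon is attached to C6, with the tert-butyl group further off beyond the ester oxygen.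

One definition serves both members: right-hand side less left-hand side, taken between the separate, relaxed molecules of the two sides; only the medium changes; the reaction energies stay electronic and at B3LYP-D3(BJ)/def2-SVP; lower means more negative or less positive, and a lower member is named only where the two differ by more than 1.0 kcal/mol; the same structures, those optimised in the gas phase, are used in both media.

The 4-methoxyphenyl member has a reaction energy of -52.9 kcal/mol in the gas phase, the tert-butoxycarbonyl member one of -49.1 kcal/mol; the difference comes to 3.8 kcal/mol, and the lower value belongs to the 4-methoxyphenyl member.

In a conductor-like polarizable continuum model of toluene, -53.0 kcal/mol is computed as the reaction energy of the 4-methoxyphenyl member, -49.1 kcal/mol as that of the tert-butoxycarbonyl member; the difference comes to 3.9 kcal/mol, and the lower value belongs to the 4-methoxyphenyl member.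

The difference, the tert-butoxycarbonyl member's reaction energy less the 4-methoxyphenyl member's, is itself a reaction energy: that of a formal exchange, the tert-butoxycarbonyl member's reaction run forwards and the 4-methoxyphenyl member's run backwards.

The 4-methoxyphenyl member's reaction energy shifts by -0.1 kcal/mol between the gas phase and the conductor-like model of toluene; the tert-butoxycarbonyl member's shifts by 0.0 kcal/mol: the difference goes from +3.8 kcal/mol to +3.9 kcal/mol, a change of 0.1 kcal/mol.

For this class the count runs over 566 pairs, which draw on 491 reactions: 0.3 kcal/mol is the median size of a difference's change, 0.5 kcal/mol that of a reaction energy's shift; in eight pairs out of ten the change is 0.8 kcal/mol or less; 448 pairs can be ranked in the gas phase, and in the conductor-like model of toluene the ranking is unchanged in 416, reversed in none and lost, as too close, in 32; this pair is one of the pairs counted for the class.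

In the case of one more pair from this class, take the difference as it stands in the gas phase and use that value in the conductor-like model of toluene: eight pairs out of ten stay within 0.8 kcal/mol; of the 448 ranked pairs the ranking survives in 416; for a single reaction energy the median shift is 0.5 kcal/mol: above a difference's 0.3 kcal/mol, yet under twice that; agreement between the two settings is counted; the accuracy of the continuum model is a separate matter.

Held against that rule, this pair's difference changes by 0.1 kcal/mol, within the rule's 0.8 kcal/mol; the ranking is the same both times: the 4-methoxyphenyl member lies lower in the gas phase and in the conductor-like model of toluene.

How often such an estimate holds was counted on some computed cases of the class; for further cases it may hold less often.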